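Which bonds change in the step `COC(=O)[C@:8]12[C@@](C)(OC)C[C@H:3]([CH:6]=[N:7]1)[N:9]=[N:2]2>>COC(=O)[C:8]1=[N:7][CH:6]=[CH:3]C[C@]1(C)OC.[N:9]#[N:2]`, and what stands on each side of it?

No bond has to be made between atoms that lie apart in the reactant; the two bonds to break are C8-N2 and N9-C3. These two bonds tie the pair N2 and N9 to the rest of the molecule. As drawn, from left to right, this step is a retro-Diels-Alder loss of dinitrogen from the bicyclic adduct of an azine and an alkene.

The reactant is a bicycle with C8 and C3 as its bridgeheads. Three bridges of two atoms each join them. One is N2 and N9, joined by a double bond. The second is N7 and C6, also joined by a double bond, with N7 on C8 and C6 on C3. The third is a pair of carbons: a methylene group on C3, and on C8 a carbon that bears a methyl group and a methoxy group. Three carbons of the reactant are drawn with a configuration: C8, C3 and the carbon with the methoxy group.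

The product side holds two molecules. One is dinitrogen, in which N2-N9 rises to a triple bond. The other is a six-membered ring of C8, N7, C6, C3 and the two carbons of the third bridge, with N7 as its one nitrogen. In this ring C8-N7 rises to a double bond, C6-N7 drops to a single bond and C3-C6 rises to a double bond. Of the three carbons named above, the ring product has a drawn configuration at the methoxy carbon alone. C8 bears the methyl ester group on both sides, and on the product side it is a member of the carbon-nitrogen double bond.

By reaction energy is meant the difference between the separate, relaxed molecules of the two sides; one set of geometries, optimised at B3LYP-D3(BJ)/def2-SVP, serves both levels; the energies are electronic, in the gas phase. At B3LYP-D3(BJ)/def2-SVP this step's reaction energy is -33.3 kcal/mol; at B3LYP-D3(BJ)/def2-TZVP it is -40.2 kcal/mol; the shift is -6.9 kcal/mol. In this class, with 538 steps counted, the median shift is -5.9 kcal/mol and eight of ten fall between -6.4 kcal/mol and -5.3 kcal/mol; this step is among those counted and lies under that span. Given a further step of the class, the reaction energy at B3LYP-D3(BJ)/def2-TZVP is estimated as the one at B3LYP-D3(BJ)/def2-SVP less 5.9 kcal/mol, give or take 0.6 kcal/mol (how far the span above reaches from its median); what the margin covers is the shift's spread among the counted steps, not the error of either level. This step by the rule: -33.3 kcal/mol less 5.9 kcal/mol comes to -39.2 kcal/mol; at B3LYP-D3(BJ)/def2-TZVP the calculation gives -40.2 kcal/mol; the difference, 1.0 kcal/mol, is outside the margin.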